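`C[N+:6]([B-:3](F)(F)[CH2:9][C:5](c1ccc(Br)cc1)=[CH2:7])=[CH2:1]`

I start with the ring of the reacting atoms at the saddle point: six atoms, C1, N6, B3, C9, C5 and C7, in a chair. That ring is my map. Now the drawing. The reaction as drawn runs `C[N+:6]([B-:3](F)(F)[CH2:9][C:5](c1ccc(Br)cc1)=[CH2:7])=[CH2:1]>>C[N:6]([B:3](F)F)[CH2:1][CH2:7][C:5](c1ccc(Br)cc1)=[CH2:9]`.

I read the left side atom by atom. N6 bears a positive charge, a methyl group, a double bond to C1 and a single bond to B3. B3 bears a negative charge, two fluorines and C9. C9 is a methylene carbon joined to C5. C5 carries a bromophenyl group and a double bond to C7, a methylene end. So the chain C1, N6, B3, C9, C5, C7 runs from one methylene end to the other.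

Now the right side. C7-C1 forms. C9-B3 breaks. C5-C9 rises to a double bond. C7-C5 drops to a single bond. N6-C1 drops to a single bond. B3 now holds N6 and two fluorines, and the bromophenyl group stays on C5. The formal charges on N6 and B3 are gone. That settles the drawing. As drawn, from left to right, this step is a transfer of the allyl group from boron to the imine carbon within the adduct of an allylborane with an imine, over a ring of six, giving an aminoborane.

I fix the structures next. The saddle point and the minima on both sides come from optimisation at B3LYP-D3(BJ)/def2-SVP, and every other level is a single point on those structures. Three questions stand open. How high is the saddle point over the reactant? How far apart do the levels put that height? What does the reaction energy come to at each level? Energies are given in electronic energy at B3LYP-D3(BJ)/def2-SVP in the gas phase and a barrier is counted from the reactant at its lowest located minimum, unless something else is named.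

I begin with the barrier. One functional at a time, one basis set at a time: that is my order. The step has a 3.6 kcal/mol barrier above the reactant at its lowest located minimum, in electronic energy at B3LYP-D3(BJ)/def2-SVP in the gas phase. Next on my list comes a 4.9 kcal/mol barrier above the reactant at its lowest located minimum, in electronic energy at B3LYP-D3(BJ)/def2-TZVP//B3LYP-D3(BJ)/def2-SVP in the gas phase. The calculation then has a 4.9 kcal/mol barrier above the reactant at its lowest located minimum, in electronic energy at M06-2X/6-31G(d)//B3LYP-D3(BJ)/def2-SVP in the gas phase. After that I write down a 6.4 kcal/mol barrier above the reactant at its lowest located minimum, in electronic energy at M06-2X/def2-TZVP//B3LYP-D3(BJ)/def2-SVP in the gas phase. The next entry is a 2.5 kcal/mol barrier above the reactant at its lowest located minimum, in electronic energy at PBE0-D3(BJ)/def2-TZVP//B3LYP-D3(BJ)/def2-SVP in the gas phase. My list closes with a 6.5 kcal/mol barrier above the reactant at its lowest located minimum, in electronic energy at ωB97X-D/def2-TZVP//B3LYP-D3(BJ)/def2-SVP in the gas phase.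

Now the far end of the path, in the same order. The step has a -24.4 kcal/mol reaction energy between the reactant and the product, each at its lowest located minimum, in electronic energy at B3LYP-D3(BJ)/def2-SVP in the gas phase. Next comes a -23.6 kcal/mol reaction energy between the reactant and the product, each at its lowest located minimum, in electronic energy at B3LYP-D3(BJ)/def2-TZVP//B3LYP-D3(BJ)/def2-SVP in the gas phase. I note a -25.3 kcal/mol reaction energy between the reactant and the product, each at its lowest located minimum, in electronic energy at M06-2X/6-31G(d)//B3LYP-D3(BJ)/def2-SVP in the gas phase. Then I note a -25.1 kcal/mol reaction energy between the reactant and the product, each at its lowest located minimum, in electronic energy at M06-2X/def2-TZVP//B3LYP-D3(BJ)/def2-SVP in the gas phase. The next entry is a -25.2 kcal/mol reaction energy between the reactant and the product, each at its lowest located minimum, in electronic energy at PBE0-D3(BJ)/def2-TZVP//B3LYP-D3(BJ)/def2-SVP in the gas phase. My list closes with a -26.8 kcal/mol reaction energy between the reactant and the product, each at its lowest located minimum, in electronic energy at ωB97X-D/def2-TZVP//B3LYP-D3(BJ)/def2-SVP in the gas phase.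

One question is left, the distance between the levels. I go back to the barriers and set each one against the level of the geometry. I keep my order. With B3LYP-D3(BJ)/def2-SVP as the reference, B3LYP-D3(BJ)/def2-TZVP//B3LYP-D3(BJ)/def2-SVP gives a barrier, counted from the reactant at its lowest located minimum, that is 1.3 kcal/mol higher, in electronic energy in the gas phase. On to the next one. With B3LYP-D3(BJ)/def2-SVP as the reference, M06-2X/6-31G(d)//B3LYP-D3(BJ)/def2-SVP gives a barrier, counted from the reactant at its lowest located minimum, that is 1.3 kcal/mol higher, in electronic energy in the gas phase. I stay with the same reference. With B3LYP-D3(BJ)/def2-SVP as the reference, M06-2X/def2-TZVP//B3LYP-D3(BJ)/def2-SVP gives a barrier, counted from the reactant at its lowest located minimum, that is 2.8 kcal/mol higher, in electronic energy in the gas phase. Now the next name on my list. With B3LYP-D3(BJ)/def2-SVP as the reference, PBE0-D3(BJ)/def2-TZVP//B3LYP-D3(BJ)/def2-SVP gives a barrier, counted from the reactant at its lowest located minimum, that is 1.1 kcal/mol lower, in electronic energy in the gas phase. One entry remains. With B3LYP-D3(BJ)/def2-SVP as the reference, ωB97X-D/def2-TZVP//B3LYP-D3(BJ)/def2-SVP gives a barrier, counted from the reactant at its lowest located minimum, that is 2.9 kcal/mol higher, in electronic energy in the gas phase.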